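`COC(=O)O[C:7]1=[CH:6][C@H:9](c2ccccc2)[S:1](=O)(=O)[CH2:8]1`

I start with what is drawn. The ring has five atoms: S1, C9, C6, C7 and C8. S1 is a sulfone sulfur with two oxygens on it. A phenyl ring sits on C9, right next to S1. C9 is also a stereocentre and carries one hydrogen. On the other side of S1 stands C8, a plain methylene. C7 bears the oxygen of the carbonate group. C6 carries one hydrogen and is double-bonded to C7 in the ring.

Here is the step as drawn: `COC(=O)O[C:7]1=[CH:6][C@H:9](c2ccccc2)[S:1](=O)(=O)[CH2:8]1>>COC(=O)O[C:7](/[CH:6]=[CH:9]/c1ccccc1)=[CH2:8].O=[S:1]=O`.

As drawn, from left to right, this step is a cheletropic loss of sulfur dioxide from a 3-sulfolene to a diene.

Now I list what must change. C9-S1 breaks. C8-S1 breaks. The sulfur leaves with its two oxygens. C9-C6 rises to a double bond. C7-C8 rises to a double bond. C6-C7 drops to a single bond. Four carbons stay behind as an open chain: C8, C7, C6, C9. The phenyl ring stays on C9, and the carbonate group stays on C7. That is my list: two bonds break, and three others change their order.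

Before any number, I note what a forecaster expected from these structures alone. Both carbon-sulfur bonds should lengthen through a single transition state. The forecaster reasoned that the electron density of those bonds would slide into the new double bonds. The forecaster argued that a singly bonded sulfonyl fragment would have nothing to hold it, so no intermediate should appear. The two breaking bonds should differ. Loosening C9-S1 should place developing electron density on a benzylic carbon, and the phenyl ring should stabilize it. C8 should get no comparable help. The forecaster concluded that C9-S1 would stretch first and further, and that C8-S1 would follow as the same stage completes. The forecaster judged that the benzylic help should pull the transition state toward the reactant. It reasoned that breaking bonds of this kind should still need plenty of stretching. The forecaster concluded that the transition state would be central. The forecaster assumed that the phenyl and carbonate groups should lower the barrier of the parent ring.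

Now I go to the calculation and stop guessing. I fix my terms. Barriers are counted from the minimum at the reactant end of the path; unless something else is named they are given in electronic energy, in the gas phase, at B3LYP-D3(BJ)/def2-SVP. Charges are IAO charges and bond orders are Wiberg bond orders in the IAO basis.

I walk the path from the reactant end. The two carbon-sulfur bonds are what I watch, and I take each reading as a length and a bond order. I stop on the climb, where at 26% of the stretch of the path in which the bonds change the electronic energy at B3LYP-D3(BJ)/def2-SVP in the gas phase is 10.6 kcal/mol above the minimum at the reactant end of the path, with C9-S1 at 2.14 Å (bond order 0.51), C8-S1 at 1.91 Å (0.67).

Where does the top of the path lie? The transition state comes at 53% of the stretch of the path in which the bonds change. How high is it? The climb to the transition state comes out as a barrier of 15.5 kcal/mol in electronic energy above the minimum at the reactant end of the path at B3LYP-D3(BJ)/def2-SVP in the gas phase. Right beside it stands a barrier of 29.2 kcal/mol in electronic energy above the minimum at the reactant end of the path at ωB97M-V/def2-TZVP//B3LYP-D3(BJ)/def2-SVP in the gas phase. On the height of the climb: the blind forecast of 28.0 kcal/mol for the barrier in electronic energy above the minimum at the reactant end of the path at B3LYP-D3(BJ)/def2-SVP in the gas phase was 12.5 kcal/mol too high. The blind forecast that the transition state would be central holds: judged by how far the bond changes have come, the transition state is central.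

Now I set the two carbon-sulfur bonds against each other. How far has each one come at the saddle point? C9-S1 is further along than C8-S1 at the transition state. And where does each one pass its midpoint? C9-S1 is half changed at 44% of the stretch of the path in which the bonds change. C8-S1 is half changed at 58% of that stretch. As for the sequence of the two, the blind forecast that C9-S1 would change before C8-S1 along the path has the numbers leaning for it: they put C9-S1 ahead, though not by enough on every measure for a firm call.

I keep walking and read the same two bonds once more. On the far side of the transition state, at 76% of the stretch of the path in which the bonds change the electronic energy at B3LYP-D3(BJ)/def2-SVP in the gas phase is 11.5 kcal/mol above the minimum at the reactant end of the path, with C9-S1 at 2.68 Å (bond order 0.10), C8-S1 at 2.46 Å (0.19). At 76% of that stretch the path is not yet at its end: the energy there lies 14.3 kcal/mol above the minimum at the product end of the path. The step comes with a reaction energy in electronic energy between the minima at the two ends of the path at B3LYP-D3(BJ)/def2-SVP in the gas phase that comes to -2.8 kcal/mol. The blind forecast that the path would run in one stage holds: the path runs in one stage. With the geometries unchanged, a better level, ωB97M-V/def2-TZVP, gives this step a reaction energy of +10.9 kcal/mol. In electronic energy the step is therefore uphill, not downhill.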